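The bonds to be made and broken stand in the labels of `COC[C@H:8]1[CH2:5][C@H:10]2[CH:1]=[CH:4][C@@H:3]1[CH:2]=[CH:6]2>>COC[CH:8]=[CH2:5].[cH:10]1[cH:1][cH:4][cH:3][cH:2][cH:6]1`: C10-C5 and C3-C8 break, and C8-C5 rises to a double bond. As drawn, from left to right, this step is a retro-Diels-Alder loss of an alkene from a bicyclooctadiene to an arene.

The reactant, `COC[C@H:8]1[CH2:5][C@H:10]2[CH:1]=[CH:4][C@@H:3]1[CH:2]=[CH:6]2`, is a bicyclic diene with two bridgehead carbons, C10 and C3, each bearing one hydrogen. Three bridges of two carbons each join these bridgeheads, so each of the three rings that can be traced through the skeleton is six-membered as drawn. One bridge runs through C1 and C4, which are joined by a double bond, with C1 on C10 and C4 on C3. A second runs through C6 and C2, again joined by a double bond, with C6 on C10 and C2 on C3. All four of these alkene carbons bear one hydrogen each.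

The third bridge is saturated and holds the two atoms that leave the ring system. C5 is a methylene carbon bonded to C10 and C8. C8 is bonded to C5 and C3, bears one hydrogen and carries the only substituent of the skeleton, a methoxymethyl group: a methylene carbon, then an ether oxygen, then a methyl group. The substituent therefore stands directly on a reacting atom. As drawn, the two breaking bonds differ at their outer ends: C3-C8 runs to the substituted carbon, and C10-C5 runs to the unsubstituted methylene carbon. C8, C10 and C3 are stereocentres in the drawing, and neither product has any.

With C10-C5 and C3-C8 broken, C5 and C8 remain bonded to each other. That fragment is allyl methyl ether, `[CH2:5]=[CH:8]COC`, in which C5 is the methylene end of the alkene and C8 is the alkene carbon bearing the methoxymethyl group. The remaining six carbons, in ring order C10, C1, C4, C3, C2 and C6, are the ring of benzene, `[cH:10]1[cH:1][cH:4][cH:3][cH:2][cH:6]1`. Within that ring, C10-C1, C10-C6, C4-C3 and C3-C2 are single in the reactant, while C1-C4 and C2-C6 are double, and all six are ring bonds of the arene in the product. One molecule thus gives two, the alkene and the arene.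

At B3LYP-D3(BJ)/def2-SVP in the gas phase: electronic energies, counted from the minimum at the reactant end of the path; a bond's progress is the share made of its change in Wiberg bond order between the path's two ends. The barrier comes to 26.8 kcal/mol, the reaction energy to -10.3 kcal/mol. The saddle point has C10-C5 at 2.07 Å (bond order 0.50) and C3-C8 at 2.11 Å (bond order 0.47). The 43 steps of its class, computed alike, have a median of 50% for how far the two breaking bonds have come at the saddle point, and eight of ten lie between 49% and 50%; here it is 49% on the mean: this step lies at the lower edge of that span, within a point of its end. Halved at the median of their reaction energies, -10.3 kcal/mol, these steps show a median of 49% at the saddle points of the more downhill half and of 50% in the other half: within a point of each other: in this class the two halves do not part; this step is of the more downhill half. Beside two other classes computed alike, from the most downhill on, each with its median reaction energy and the median of how far the bonds have come at its saddle points: 273 steps of the kind a 1,3-dipolar cycloaddition of a nitrile imine to an alkene: -56.0 kcal/mol, 23%; this step's own class, 43 steps: -10.3 kcal/mol, 50%; 210 steps of the kind an electrocyclic ring opening of a cyclobutene: -9.5 kcal/mol, 45%. In this step's class the bonds have come within one point of the class's median in eight of ten or more of the steps: so much to allow for on a next step of the class.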